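In `[CH3:1]/[CH:6]=[CH:8]\[CH:4]=[N:2]\c1ccco1`, nitrogen N2 carries a furan ring, attached through the ring carbon next to the ring oxygen, and C1 is a methyl carbon on C6, with H1 among its three hydrogens. The step as drawn is `c1coc(/[N:2]=[CH:4]/[CH:8]=[CH:6]\[CH3:1])c1>>c1coc([NH:2]/[CH:4]=[CH:8]\[CH:6]=[CH2:1])c1`. As drawn, from left to right, this step is a [1,5] sigmatropic shift of hydrogen from a methyl group, cis to the imine carbon and facing the lone pair of nitrogen, to the nitrogen of a 1-azadiene, giving a dienamine. The reactant is an imine joined to an alkene: N2 is double-bonded to C4, C4 bears one hydrogen and a single bond to C8, C8 is double-bonded to C6, and C6 bears one hydrogen and the methyl carbon C1. The H1-C1 bond breaks and the H1-N2 bond forms. Along the chain between these two atoms, C4-N2 drops to a single bond, C8-C4 rises to a double bond, C6-C8 drops to a single bond, and C1-C6 rises to a double bond. In the product, `[CH2:1]=[CH:6]/[CH:8]=[CH:4]\[NH:2]c1ccco1`, N2 now bears the former H1, the furan ring and C4, and C1 is a terminal methylene carbon. Barriers from the reactant at its lowest located minimum, in electronic energy, in the gas phase, on geometries optimised at B3LYP-D3(BJ)/def2-SVP. This step's barrier reads 32.6 kcal/mol at M06-2X/def2-TZVP and 32.7 kcal/mol at ωB97M-V/def2-TZVP, a move by +0.1 kcal/mol. Computed alike, 193 steps of its class show a median move of +0.5 kcal/mol; between +0.2 kcal/mol and +0.8 kcal/mol fall eight of ten moves: this step lies under the lower end of that span. The rule to carry over to a next step of this class computed alike: barrier at M06-2X/def2-TZVP plus the class's median gives the barrier at ωB97M-V/def2-TZVP, within 0.3 kcal/mol for eight of ten or more of the steps counted. Left as they are, this step's two barriers are 0.1 kcal/mol apart; after the median is added the sum, 33.1 kcal/mol, stands 0.4 kcal/mol away, outside the allowance; here the barrier at M06-2X/def2-TZVP taken as it is lies nearer than the sum. This step is not among the 193 steps counted.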